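I start from what is drawn. The two reactants are `C=C[C@@H](OC(=C)OC)C1CC1` and `C=C[C@@H](OC(=C)OC)c1ncco1`. I label the reaction on the first one: `CO[C:2]([O:9][C@@H:5](C1CC1)[CH:1]=[CH2:3])=[CH2:6]>>CO[C:2](=[O:9])[CH2:6][CH2:3]/[CH:1]=[CH:5]\C1CC1`. C5 holds O9, the vinyl carbon C1 and the group that varies. That group is cyclopropyl in one member and oxazol-2-yl in the other. On the other side of O9 sits C2, with its methoxy group and its methylene end C6. Now the bonds. C6-C3 forms. O9-C5 breaks. C2-O9 rises to a double bond, and so does C5-C1. C6-C2 and C1-C3 each drop to a single bond. The reacting atoms form a ring of six atoms at the transition state, a boat. So the change sits on C5, an atom that loses a bond.

From these structures the forecaster reasoned that C5 would carry positive character at the transition state. It expected the cyclopropyl group to be a strong donor toward that carbon. The oxazol-2-yl group was expected to withdraw density from C5. Its conjugation with the forming double bond should help, but the forecaster judged that the pull would work against the charge pattern. The forecaster concluded that the cyclopropyl member would have the lower barrier. It guessed a size for the gap too.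

The level is ωB97M-V/def2-TZVP//B3LYP-D3(BJ)/def2-SVP in the gas phase and the energies are given in electronic energy, unless something else is named; a barrier is counted from the reactant at its lowest located minimum. The blind forecast that the cyclopropyl member would have the lower barrier does not hold: the barrier in electronic energy above the reactant at its lowest located minimum at ωB97M-V/def2-TZVP//B3LYP-D3(BJ)/def2-SVP in the gas phase for the cyclopropyl member, 27.1 kcal/mol, is higher than that for the oxazol-2-yl member, 24.7 kcal/mol. The blind forecast of 2.0 kcal/mol for the gap by which the cyclopropyl member would lie below the other, both barriers taken in electronic energy above the reactant at its lowest located minimum at ωB97M-V/def2-TZVP//B3LYP-D3(BJ)/def2-SVP in the gas phase, came out 4.4 kcal/mol too large. For the swap on C5, the calculation says that the barrier in electronic energy above the reactant at its lowest located minimum at ωB97M-V/def2-TZVP//B3LYP-D3(BJ)/def2-SVP in the gas phase of the oxazol-2-yl member lies 2.4 kcal/mol below that of the cyclopropyl member.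

Now I look at each transition state. The group stands on C5. The bond to ask about next is O9-C5, and I set it against C6-C3. The charges are IAO charges and the bond orders are of Wiberg's kind, in the IAO basis, at B3LYP-D3(BJ)/def2-SVP. At the transition state of the cyclopropyl member, O9-C5 is further along than C6-C3, and at the transition state of the oxazol-2-yl member, C6-C3 is less advanced than O9-C5. How evenly do the two bonds change? The synchronicity at the transition state of the oxazol-2-yl member, 0.46, is smaller than that at the transition state of the cyclopropyl member, 0.55. How far along the path do the saddle points sit? The transition state is early in both members. What about the mean progress and the remaining charges? The two members are about the same in the mean share of their change in bond order that the two forming and breaking bonds have made, the charge on C6, the charge on O9 and the charge on C3, all at the transition state. And the carbon that holds the group? The charge on C5 at the transition state of the oxazol-2-yl member, 0.00 e, is more negative than that at the transition state of the cyclopropyl member, 0.04 e. Where does the step end? The reaction energy in electronic energy between the separate, relaxed molecules of the two sides at ωB97M-V/def2-TZVP//B3LYP-D3(BJ)/def2-SVP in the gas phase for the cyclopropyl member, -36.5 kcal/mol, is higher than that for the oxazol-2-yl member, -41.8 kcal/mol. Last comes one check on the barriers from the geometry step: the barrier in electronic energy above the reactant at its lowest located minimum at B3LYP-D3(BJ)/def2-SVP in the gas phase for the cyclopropyl member, 21.4 kcal/mol, is higher than that for the oxazol-2-yl member, 16.9 kcal/mol.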